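How far along its path does the saddle point of this step lie, and does that go with the rest of its class?

Start with the groups on and next to the reacting atoms, as the reaction draws them: `COC(OC)[CH2:9][C:8](=O)[N:6]=[N+:2]=[N-:7]>>COC(OC)[CH2:9][N:6]=[C:8]=O.[N:2]#[N:7]`. The reactant `COC([CH2:9][C:8](=O)[N:6]=[N+:2]=[N-:7])OC` is an acyl azide. C8 is a carbonyl carbon: it carries a double bond to oxygen, a single bond to the methylene carbon C9 and a single bond to N6. C9 bears two hydrogens, and its remaining neighbour is a carbon that carries two methoxy groups and one hydrogen. This acetal carbon stands next to the reacting atoms and is not one of them. N6 is the azide nitrogen joined to C8, and it bears no hydrogen. The chain N6, N2, N7 is drawn with two double bonds, with a formal positive charge on the central atom N2 and a formal negative charge on the terminal atom N7.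

As drawn, from left to right, this step is a Curtius rearrangement.

Now follow the atoms across the arrow. On the right stand two molecules, the isocyanate `COC([CH2:9][N:6]=[C:8]=O)OC` and dinitrogen `[N:2]#[N:7]`. Three bonds between labelled atoms form or break. C9-C8 breaks. N6-N2 breaks. C9-N6 forms as a new bond. Read on the drawing, C9 moves from C8 to N6 and takes its two hydrogens and the acetal carbon with it, while N2 and N7 leave as a molecule of their own. Two further bonds change their order. C8-N6 rises to a double bond, so C8 in the product carries two double bonds, one to oxygen and one to N6. N2-N7, drawn double in the azide, is a triple bond in dinitrogen. The formal charges on N2 and N7 are gone on the right, where both products are drawn neutral. The carbonyl oxygen stays on C8, the methoxy groups stay on the acetal carbon, and none of their bonds stands among those that change. The path runs from the acyl azide over one saddle point to these two products.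

How far a bond has come means the share that it has made of its change in Wiberg bond order between the path's two ends; energies are electronic, at B3LYP-D3(BJ)/def2-SVP, in the gas phase, counted from the minimum at the reactant end of the path. This step's barrier is 35.9 kcal/mol and its reaction energy -47.3 kcal/mol. At the saddle point C9-N6 measures 2.17 Å (bond order 0.17), C9-C8 measures 1.59 Å (bond order 0.78) and N6-N2 measures 1.83 Å (bond order 0.44). 35%: so far, on the mean, the three forming and breaking bonds have come at the saddle point; over 165 steps of the class, computed alike, the median is 35%, and the middle eight tenths run from 33% to 36%: this step lies at that median. Up to a reaction energy of -47.7 kcal/mol, their median, these steps make up the more downhill half, with saddle points at a median of 35%; the other half at 35%: within a point of each other: in this class the two halves do not part; this step is of the less downhill half. The 87 classes computed alike, cut in three by their median reaction energies: in the most downhill third (-107.9 kcal/mol to -31.5 kcal/mol) the classes' saddle points lie at a median of 27%, in the middle third at 39%, in the third at the uphill end (-9.5 kcal/mol to +39.7 kcal/mol) at 51%; this step's class, at -47.7 kcal/mol, is of the first third; for related steps textbooks know this direction, the more downhill the earlier the saddle point, as the Hammond postulate. Within 2 points of the median of this step's class: there lie eight of ten or more of its steps, and so much a next step of the class has to allow for. With the geometries unchanged, a better level, ωB97M-V/def2-TZVP, gives this step a barrier of 27.6 kcal/mol and a reaction energy of -54.8 kcal/mol. At ωB97M-V/def2-TZVP the median reaction energy for this step's class would be about -56 kcal/mol in place of -47.7 kcal/mol.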